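Student: How high is the barrier when `CCC(C)NN=O` splits into `[H]/N=C/C` and `CCN=O`, and what does the saddle point look like?

Let me begin with what a forecaster had to work with, somebody who was asked exactly your question. The forecaster saw the drawn structures, the list of bonds that change, and the level and medium of the calculation. No energy, no distance and no bond order was available to it.

The labelled reaction is `C[CH2:2][CH:8](C)[NH:1][N:6]=O>>[H]/[N:1]=[CH:8]/C.C[CH2:2][N:6]=O`. Read it atom by atom. In the reactant C8 carries a methyl group, the ethyl group whose methylene carbon is C2, and the nitrogen N1. N1 is bonded to the nitroso nitrogen N6. In the products C2 sits on N6, and C8 and N1 share a double bond. So C2-N6 forms, C8-C2 breaks and N1-N6 breaks. The four reacting atoms C2, C8, N1 and N6 make a ring of four at the transition state.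

From this the forecaster reasoned that an alkyl group handed sideways inside a four-membered array would be costly. It argued that the migrating carbon could not keep good overlap with both of its partners at once, and that the carbon-carbon bond to be given up should be strong and unpolarised. The forecaster thought the nitrogen-nitrogen bond comparatively weak, and it expected the lone pair on N1 to help by pushing toward C8, but it judged that this help would be limited. The forecaster judged the ethyl group an ordinary migrating group. The barrier was therefore expected to be high. For the geometry the forecaster pictured both old bonds stretched, and it expected the new bond to be only partly made. For the position of the transition state the forecaster guessed central.

Now the calculation, geometry before energy. At the saddle point the calculation gives C2-N6 at 2.26 Å and C8-C2 at 2.26 Å and N1-N6 at 1.87 Å at the transition state. For what follows, by bond order is meant the Wiberg bond order in the IAO basis, by charge the IAO charge, at B3LYP-D3(BJ)/def2-SVP on the data set's geometries. The calculation finds C2-N6 with a bond order of 0.35 at the transition state, C8-C2 with a bond order of 0.37 and N1-N6 with a bond order of 0.52. The bond that is kept shows up as C8-N1 with a bond order of 1.36. On how far each has come: C2-N6 has made 35% of its change in bond order, and C8-C2 has made 63% of its change in bond order. For the third bond, N1-N6 has made 55% of its change in bond order. As an average over these, the three forming and breaking bonds have made 51% of their change in bond order on average.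

A word on conventions comes before any energy: unless something else is named, an energy here is an electronic energy at B3LYP-D3/TZVP in the gas phase, and a barrier is counted from the reactant as the data set optimised it on its own. The energies are the RGD1 data set's own, at B3LYP-D3/TZVP; the set assigned the saddle point to this reaction with a trained classifier and reports no path followed from it at a DFT level; bond orders and charges are ours, at B3LYP-D3(BJ)/def2-SVP on the data set's geometries. The calculation gives a barrier of 72.3 kcal/mol in electronic energy at B3LYP-D3/TZVP in the gas phase (above the reactant as the data set optimised it on its own). Between the two sides it gives a reaction energy of 26.8 kcal/mol in electronic energy at B3LYP-D3/TZVP in the gas phase (between the molecules of the two sides, each as the data set optimised it on its own). For the way back it gives a reverse barrier of 45.4 kcal/mol in electronic energy at B3LYP-D3/TZVP in the gas phase (above the separate products, each as the data set optimised it on its own).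

That leaves the verdicts, guess by guess. On the height: the blind forecast of 58.0 kcal/mol for the barrier in electronic energy at B3LYP-D3/TZVP in the gas phase (above the reactant as the data set optimised it on its own) came out 14.3 kcal/mol too low. On the new bond: the blind forecast of 2.10 Å for C2-N6 at the transition state came out 0.16 Å too short. On the nitrogen-nitrogen bond: the forecast of 1.80 Å for N1-N6 came out 0.07 Å too short, which counts as a hit. On the position: the blind forecast that the transition state would be central holds: the transition state is central.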